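`CC(C)/[N:9]=[C:1](\C)[O:5][c:2]1ccccc1`

The reactant carries a phenyl group on oxygen O5 and an isopropyl group on nitrogen N9, and the carbon C1 bonded to both of these atoms bears a methyl group. The step is drawn as `CC(C)/[N:9]=[C:1](\C)[O:5][c:2]1ccccc1>>CC(C)[N:9]([C:1](C)=[O:5])[c:2]1ccccc1`. The step drawn here, read from left to right, is a Chapman rearrangement. On the left stands an imidate, a single neutral molecule in which C1 is double-bonded to N9 and single-bonded to O5. The atoms C2, O5, C1 and N9 make up an unbranched chain in this molecule, with C2, a carbon of the six-membered ring, at one end and N9 at the other. On the right stands a tertiary amide, also a single neutral molecule, in which the nitrogen N9 carries the phenyl group. The new bond on the product side is C2-N9, which joins the two ends of that chain. The bond that is gone is C2-O5, and O5 ends up bonded to C1 alone. O5-C1 rises to a double bond, and C1-N9 drops to a single bond. The ring carbon C2 has an oxygen neighbour on the left and a nitrogen neighbour on the right, and both of these heteroatoms are attached to C1. Energies, geometries and harmonic frequencies alike come from B3LYP-D3(BJ)/def2-SVP, gas phase; the class is one in which one molecule becomes another; for both reaction energies the reactant side's energy is taken off the product side's: a difference between the reactant and the product, each at its lowest located minimum; free energies are for ideal gases at 298.15 K, each species at 1 atm. The correction of this step is +2.5 kcal/mol: its reaction energy is -21.0 kcal/mol in electronic energy and -18.5 kcal/mol in free energy. The entropy term alone comes to +1.9 kcal/mol: as many molecules leave as entered, and what changes is mostly vibration; beside the entropy term stands +0.6 kcal/mol of zero-point energy and thermal enthalpy. Over 14,077 computed steps of every class in which one molecule becomes another (up to 26 non-hydrogen atoms), the median correction is 0.0 kcal/mol, four in five from -1.7 kcal/mol to +2.8 kcal/mol; for any such step of a class not counted here the electronic reaction energy stands as the estimate; margin 2.8 kcal/mol. In this class by itself 151 steps are counted: a median correction of +1.0 kcal/mol, with four in five from +0.4 kcal/mol to +1.9 kcal/mol; this step's own correction lies over that range. The class's rule gives a further step's reaction energy in free energy as its electronic reaction energy plus 1.0 kcal/mol, give or take 0.9 kcal/mol, as far as that range reaches from the median; a margin here is on the correction alone, not on the reaction energy's own accuracy. This step by the coarser rule: -21.0 kcal/mol unchanged, against -18.5 kcal/mol from the calculation, a gap of 2.5 kcal/mol, inside that rule's margin of 2.8 kcal/mol. With the class's median instead, -21.0 kcal/mol plus 1.0 kcal/mol makes -20.0 kcal/mol, 1.5 kcal/mol away from the computed -18.5 kcal/mol, outside the class's margin of 0.9 kcal/mol; the nearer estimate is the class's.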